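In `C[N+:7](C)([CH2-:9])[CH2:8][C@H:6](C)C(F)F`, N7 bears a formal positive charge and carries two methyl groups, the methylene carbon C8 and the carbon C9, which bears a formal negative charge. C8 is bonded to C6, and C6 holds a methyl group, a difluoromethyl group and H6. The step as drawn is `C[N+:7](C)([CH2-:9])[CH2:8][C@H:6](C)C(F)F>>C[N:7](C)[CH3:9].C[C:6](C(F)F)=[CH2:8]`. As drawn, from left to right, this step is an alpha',beta elimination of a free ammonium ylide over five centres, the ylide carbon taking the beta hydrogen, giving an alkene and a tertiary amine. The bonds H6-C6 and C8-N7 break, and H6-C9 forms. C6-C8 rises to a double bond.

The saddle point of this step and the minima on both sides were optimised at B3LYP-D3(BJ)/def2-SVP, and every other level named here is a single point on those geometries. How high is the barrier to this step? What does the reaction energy come to? And by how much do these numbers differ from one level to the next?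

The setting, unless another is named: electronic energy, B3LYP-D3(BJ)/def2-SVP, the gas phase, with a barrier measured from the reactant at its lowest located minimum. The calculation gives a 5.5 kcal/mol barrier above the reactant at its lowest located minimum, in electronic energy at B3LYP-D3(BJ)/def2-SVP in the gas phase. The whole step comes to a -40.0 kcal/mol reaction energy between the separate, relaxed molecules of the two sides, in electronic energy at B3LYP-D3(BJ)/def2-SVP in the gas phase.

The dispersion term is the first thing to take away. Removing it from the energy leaves a 4.8 kcal/mol barrier above the reactant at its lowest located minimum, in electronic energy at B3LYP/def2-SVP//B3LYP-D3(BJ)/def2-SVP in the gas phase. For the whole step, the same single point yields a -48.3 kcal/mol reaction energy between the separate, relaxed molecules of the two sides, in electronic energy at B3LYP/def2-SVP//B3LYP-D3(BJ)/def2-SVP in the gas phase. At B3LYP-D3(BJ)/def2-SVP, in electronic energy, the D3(BJ) dispersion term moves the barrier, counted from the reactant at its lowest located minimum, by 0.7 kcal/mol: the two values count as about the same.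

A change of basis set alone comes next, and it brings a 6.4 kcal/mol barrier above the reactant at its lowest located minimum, in electronic energy at B3LYP-D3(BJ)/def2-TZVP//B3LYP-D3(BJ)/def2-SVP in the gas phase. Its counterpart for the whole step is a -42.3 kcal/mol reaction energy between the separate, relaxed molecules of the two sides, in electronic energy at B3LYP-D3(BJ)/def2-TZVP//B3LYP-D3(BJ)/def2-SVP in the gas phase. In electronic energy in the gas phase, the change from B3LYP-D3(BJ)/def2-SVP to B3LYP-D3(BJ)/def2-TZVP//B3LYP-D3(BJ)/def2-SVP moves the barrier, counted from the reactant at its lowest located minimum, by 0.9 kcal/mol: the two values count as about the same.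

Three further levels differ from that of the geometries in both functional and basis set. The first of them yields an 11.9 kcal/mol barrier above the reactant at its lowest located minimum, in electronic energy at M06-2X/6-31G(d)//B3LYP-D3(BJ)/def2-SVP in the gas phase, with a -37.4 kcal/mol reaction energy between the separate, relaxed molecules of the two sides, in electronic energy at M06-2X/6-31G(d)//B3LYP-D3(BJ)/def2-SVP in the gas phase for the whole step. In electronic energy in the gas phase, the change from B3LYP-D3(BJ)/def2-SVP to M06-2X/6-31G(d)//B3LYP-D3(BJ)/def2-SVP raises the barrier, counted from the reactant at its lowest located minimum, by 6.4 kcal/mol.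

The second of the three brings an 11.1 kcal/mol barrier above the reactant at its lowest located minimum, in electronic energy at ωB97X-D/def2-TZVP//B3LYP-D3(BJ)/def2-SVP in the gas phase, alongside a -39.1 kcal/mol reaction energy between the separate, relaxed molecules of the two sides, in electronic energy at ωB97X-D/def2-TZVP//B3LYP-D3(BJ)/def2-SVP in the gas phase. In electronic energy in the gas phase, the change from B3LYP-D3(BJ)/def2-SVP to ωB97X-D/def2-TZVP//B3LYP-D3(BJ)/def2-SVP raises the barrier, counted from the reactant at its lowest located minimum, by 5.6 kcal/mol.

The third stands at a 12.8 kcal/mol barrier above the reactant at its lowest located minimum, in electronic energy at ωB97M-V/def2-TZVP//B3LYP-D3(BJ)/def2-SVP in the gas phase, alongside a -36.9 kcal/mol reaction energy between the separate, relaxed molecules of the two sides, in electronic energy at ωB97M-V/def2-TZVP//B3LYP-D3(BJ)/def2-SVP in the gas phase. In electronic energy in the gas phase, the change from B3LYP-D3(BJ)/def2-SVP to ωB97M-V/def2-TZVP//B3LYP-D3(BJ)/def2-SVP raises the barrier, counted from the reactant at its lowest located minimum, by 7.3 kcal/mol.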